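`CCC[C:5]#[N+:8][S-:2].C1CC1[CH:1]=[CH2:9]>>CCC[C:5]1=[N:8][S:2][CH2:9][C@H:1]1C1CC1`

`CCC[C:5]#[N+:8][S-:2].CS[CH:1]=[CH2:9]>>CCC[C:5]1=[N:8][S:2][CH2:9][C@@H:1]1SC`

One class holds both reactions shown: taken from left to right as drawn, either one is a 1,3-dipolar cycloaddition of a nitrile sulfide to an alkene.

Both the cyclopropyl member and the methylthio member start from the same nitrile sulfide, `CCC[C:5]#[N+:8][S-:2]`: a propyl chain on C5, then N8 and S2 in a row, with a plus charge on N8 and a minus charge on S2. The other molecule on each left-hand side is an alkene with its double bond between C1 and C9, and C9 is a plain methylene end. Each right-hand side holds one uncharged product built on a five-membered ring. That ring runs from C5 through N8, S2, C9 and C1 and back to C5. In both members the right-hand side has two bonds that the left-hand side lacks, C5-C1 and S2-C9. C5-N8 is triple on the left and double on the right, and C1-C9 drops to a single bond. One group is changed: the cyclopropyl member has a cyclopropyl group on C1, and the methylthio member has a methylthio group there, attached through its sulfur. On the left-hand side this group sits directly on the alkene carbon C1. On the right-hand side it sits on that same atom, now a ring carbon bonded to C5 and C9.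

Neither the level nor the medium changes: each number is a reaction energy at B3LYP-D3(BJ)/def2-SVP in the gas phase; reaction energies are ranked with their signs, the more negative being the lower, and not ranked at 1.0 kcal/mol or less apart; structures are not part of the comparison: reactants and products are those of B3LYP-D3(BJ)/def2-SVP, and so are the harmonic frequencies; one definition serves both members: right-hand side less left-hand side, taken between the separate, relaxed molecules of the two sides; each free energy is that of ideal gases at 1 atm and 298.15 K; both reactions join two molecules into one; the entropy lost with the free motion of two molecules enters only the free energy, with a plus sign.

Taken in electronic energy, the reaction energy is -42.4 kcal/mol in the cyclopropyl member's case and -43.2 kcal/mol in the methylthio member's; neither is named as the lower, since 0.8 kcal/mol is too close to call.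

For the reaction energy in free energy the calculation returns -25.3 kcal/mol for the cyclopropyl member and -26.5 kcal/mol for the methylthio member: the methylthio member is lower in reaction energy by 1.2 kcal/mol.

The difference, the methylthio member's reaction energy less the cyclopropyl member's, is what a formal exchange would cost or give: the methylthio member's reaction forwards together with the cyclopropyl member's backwards.

The step from electronic energy to free energy changes the reaction energy of the cyclopropyl member by +17.1 kcal/mol and that of the methylthio member by +16.7 kcal/mol; with its sign, the difference is -0.8 kcal/mol before and -1.2 kcal/mol after the change, 0.4 kcal/mol apart.

For 1,131 counted pairs from 621 reactions of the class, a reaction energy shifts by 17.4 kcal/mol in the median, a difference by 0.7 kcal/mol (sizes only); eight in ten differences change by 1.4 kcal/mol at most; 879 pairs can be ranked in electronic energy, and in free energy the ranking is unchanged in 802, reversed in none and lost, as too close, in 77; the pairs counted for the class include this pair.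

In the case of one more pair from this class, the difference in free energy can be put equal to the one in electronic energy, a rule that is off by 1.4 kcal/mol or less eight times out of ten; the lower member stays the lower in 802 of 879 pairs that can be ranked; for a single reaction energy the median shift is 17.4 kcal/mol: at least twice a difference's 0.7 kcal/mol; the counts compare one setting with the other and give no verdict on the harmonic treatment.

This pair's own difference changes by 0.4 kcal/mol between the two settings, within the rule's 1.4 kcal/mol; the call is too close in electronic energy; in free energy the lower reaction energy belongs to the methylthio member.

How often such an estimate holds was counted on some computed cases of the class; for further cases it may hold less often.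

With the geometries unchanged, a better level, ωB97M-V/def2-TZVP, gives electronic reaction energies of -49.6 kcal/mol for the cyclopropyl member and -48.8 kcal/mol for the methylthio member. In free energy, by the same corrections as above, they become -32.5 kcal/mol for the cyclopropyl member and -32.1 kcal/mol for the methylthio member, so there the two reaction energies are too close to rank.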